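`CC(=O)/[CH:1]=[N+:4](\C)[CH2-:7].C[Se][CH:5]=[CH2:9]`

Bonds to make: C1-C9 and C7-C5, both new. C9-C5 and C1-N4 each drop to a single bond. Outright breaking: none on the drawing. Those are the changes to keep an eye on.

The ylide is `CC(=O)/[CH:1]=[N+:4](\C)[CH2-:7]`. C1 carries the acetyl group and is double-bonded to N4. N4 carries a methyl group and the formal positive charge, and it is also joined to C7, a methylene end with the formal negative charge. So the two formal charges sit on neighbouring atoms. The other partner is `C[Se][CH:5]=[CH2:9]`, an alkene: C5 carries the methylselenyl group, and C9 is the methylene end.

Now the pairing. C1 has to reach C9, and C7 has to reach C5. In `C[Se][C@@H:5]1[CH2:7][N:4](C)[C@H:1](C(C)=O)[CH2:9]1` the atoms run round a ring: C5, C7, N4, C1, C9 and back to C5. That product is a five-membered ring with one nitrogen in it. The acetyl group and the methylselenyl group stay on their carbons, and the drawing has both of those carbons as stereocentres. The transition state on this path is endo, with the acetyl carbonyl group s-cis to the C1-N4 double bond.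

The step drawn here, read from left to right, is a 1,3-dipolar cycloaddition of an azomethine ylide to an alkene.

Open questions for myself. Where on the stretch of bond change does the transition state lie? How high is it? Do the two new bonds change together or one after the other? And how much energy lies between the two ends of the path?

Conventions for later me: what follows is electronic energy at B3LYP-D3(BJ)/def2-SVP in the gas phase wherever nothing else is named, with each barrier counted from the complex of the two partners. Charges are IAO charges and bond orders are Wiberg bond orders in the IAO basis.

The things to watch are the gap between C1 and C9 and the gap between C7 and C5, each with its bond order. One point on the climb: at 24% of the stretch of the path in which the bonds change the electronic energy at B3LYP-D3(BJ)/def2-SVP in the gas phase is 3.5 kcal/mol above the complex of the two partners, with C1-C9 at 2.54 Å (bond order 0.16), C7-C5 at 2.53 Å (0.17).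

Now the top of the climb. The transition state lies at 39% of the stretch of the path in which the bonds change. For its height, the calculation has a barrier of 4.7 kcal/mol in electronic energy above the complex of the two partners at B3LYP-D3(BJ)/def2-SVP in the gas phase. Beside it stands a barrier of 6.5 kcal/mol in electronic energy above the complex of the two partners at ωB97M-V/def2-TZVP//B3LYP-D3(BJ)/def2-SVP in the gas phase. Judged by how far the bond changes have come, the transition state is early. How many stages does the path have? The path has a single stage.

Then the two new bonds against each other, at the saddle point and over the stretch. C7-C5 and C1-C9 are about equally far along at the transition state. Bond by bond, C7-C5 reaches half of its change at 52% of the stretch of the path in which the bonds change, and C1-C9 reaches half of its change at 57% of that stretch.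

The next point to look at lies past the saddle point, with the same two gaps and the same two bond orders: at 51% of the stretch of the path in which the bonds change the electronic energy at B3LYP-D3(BJ)/def2-SVP in the gas phase is 3.2 kcal/mol above the complex of the two partners, with C1-C9 at 2.26 Å (bond order 0.42), C7-C5 at 2.17 Å (0.48).

The point at 51% of that stretch is not the path's end: its energy stands 46.7 kcal/mol above the minimum at the product end of the path. The step has a reaction energy in electronic energy between the minima at the two ends of the path at B3LYP-D3(BJ)/def2-SVP in the gas phase that comes to -43.5 kcal/mol. For steps of this kind the more reliable ωB97M-V/def2-TZVP puts the reaction energy about 9 kcal/mol lower than B3LYP-D3(BJ)/def2-SVP does, which would make it about -52 kcal/mol for this step.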